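What has to change in this step, bond by bond, and how high is its barrier?

The bonds to be made and broken carry their atom labels in the reaction as drawn: `[BH3-:7][NH3+:3].C[C:4](C)=[N:5]c1c(F)c(F)c(F)c(F)c1F>>[BH2:7][NH2:3].C[CH:4](C)[NH:5]c1c(F)c(F)c(F)c(F)c1F`. The step drawn here, read from left to right, is a transfer of two hydrogens from an amine borane to an imine. The bonds to make are H3-N5 and H7-C4; the bonds to break are H3-N3 and B7-H7. Let us take the two molecules in turn and find those atoms.

The amine borane, `[BH3-:7][NH3+:3]`, is built around B7 and N3, joined by a single bond. Each of these two atoms bears three hydrogens. As drawn, B7 carries a formal negative charge and N3 a formal positive charge. Of the six hydrogens, two are transferred: H7 is bonded to B7 and H3 is bonded to N3. The two hydrogens to be moved therefore start on neighbouring atoms, one on boron and one on nitrogen.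

The imine, `C[C:4](C)=[N:5]c1c(F)c(F)c(F)c(F)c1F`, has its double bond between C4 and N5. C4 bears two methyl groups. N5 bears no hydrogen; its substituent is a six-membered carbon ring, attached through one ring carbon, and the five other ring carbons each carry a fluorine atom. C4 and N5, the two atoms that receive hydrogen, are the two ends of that double bond, and C4-N5 drops to a single bond.

Two molecules come out of the step. In `[BH2:7][NH2:3]`, B7 and N3 each bear two hydrogens, and the formal charges drawn on them are gone. In the amine `C[CH:4](C)[NH:5]c1c(F)c(F)c(F)c(F)c1F`, C4 now bears the former H7 beside its two methyl groups, and N5 bears the former H3 beside the ring.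

Electronic energies in the gas phase, barriers from the separated molecules; both levels on geometries from B3LYP-D3(BJ)/def2-SVP. This step's barrier is 9.4 kcal/mol at M06-2X/def2-TZVP and 11.2 kcal/mol at ωB97M-V/def2-TZVP: it moves by +1.8 kcal/mol. Among the 44 steps of its class computed alike the median move is +1.5 kcal/mol; between +0.8 kcal/mol and +2.1 kcal/mol lie eight of ten: this step lies inside that span. In eight of ten or more of these steps the class's median, added to the barrier at M06-2X/def2-TZVP, gave the barrier at ωB97M-V/def2-TZVP to within 0.7 kcal/mol: on a next step of the class computed alike allow for that much. For this step too the sum came within the allowance: 10.9 kcal/mol, 0.3 kcal/mol from its barrier at ωB97M-V/def2-TZVP.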